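Begin with the ring of five atoms in which the bonds change, and read it off the reaction as drawn: `C=C[C:3]#[N+:5][O-:4].O=S(=O)(c1ccc(Cl)cc1)[C:6]#[N:1]>>C=C[c:3]1[n:5][o:4][c:6](S(=O)(=O)c2ccc(Cl)cc2)[n:1]1`. You can trace that ring atom by atom. C3, N5 and O4 belong to `C=C[C:3]#[N+:5][O-:4]`, where N5 carries the formal positive charge and O4 the formal negative one. C6 and N1 belong to `[N:1]#[C:6]S(=O)(=O)c1ccc(Cl)cc1`, where C6 is bonded to the sulfur of the sulfonyl group. Two bonds form, C3-N1 and O4-C6, and a five-membered ring closes, with the vinyl group on C3 and the sulfonyl group on C6.

The step drawn here, read from left to right, is a 1,3-dipolar cycloaddition of a nitrile oxide to a nitrile.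

Now, how high is the barrier? And what exactly do you mean when you say "the barrier"? Which kind of energy are you quoting, and which level of theory?

Barriers are counted from the complex of the two partners; unless something else is named they are given in electronic energy, in the gas phase, at ωB97M-V/def2-TZVP//B3LYP-D3(BJ)/def2-SVP. For this saddle point the calculation finds a barrier in electronic energy above the complex of the two partners at ωB97M-V/def2-TZVP//B3LYP-D3(BJ)/def2-SVP in the gas phase that comes to 15.7 kcal/mol.

Let us walk through the kinds of energy, starting from that bare electronic value. With the zero-point term included, you have a barrier in electronic energy with zero-point energy above the complex of the two partners at ωB97M-V/def2-TZVP//B3LYP-D3(BJ)/def2-SVP in the gas phase that comes to 15.7 kcal/mol. Next comes the enthalpy, with a barrier in enthalpy above the complex of the two partners at ωB97M-V/def2-TZVP//B3LYP-D3(BJ)/def2-SVP in the gas phase that comes to 14.7 kcal/mol. And free energy? Here you meet a barrier in free energy (harmonic, 1 atm) above the complex of the two partners at ωB97M-V/def2-TZVP//B3LYP-D3(BJ)/def2-SVP in the gas phase that comes to 18.2 kcal/mol.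

The treatment of low modes after Grimme places the entropy of each vibration between that of a harmonic oscillator and that of a free rotor, the softer the vibration the closer to the rotor, while zero-point energy and enthalpy stay harmonic. Applied to this saddle point, it gives a barrier in free energy (low modes after Grimme, 1 atm) above the complex of the two partners at ωB97M-V/def2-TZVP//B3LYP-D3(BJ)/def2-SVP in the gas phase that comes to 17.2 kcal/mol.

What remains? The standard state. The harmonic route now arrives at a barrier in free energy (harmonic, 1 M) above the complex of the two partners at ωB97M-V/def2-TZVP//B3LYP-D3(BJ)/def2-SVP in the gas phase that comes to 18.2 kcal/mol. The low-mode route arrives at a barrier in free energy (low modes after Grimme, 1 M) above the complex of the two partners at ωB97M-V/def2-TZVP//B3LYP-D3(BJ)/def2-SVP in the gas phase that comes to 17.2 kcal/mol.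

Now keep the structures fixed and change the level of theory. On the geometries optimised at B3LYP-D3(BJ)/def2-SVP, the saddle point's and those of the minima on both sides, the barrier in electronic energy above the complex of the two partners in the gas phase comes to 13.6 kcal/mol at B3LYP-D3(BJ)/def2-SVP, 13.4 kcal/mol at B3LYP/6-31G(d), 18.6 kcal/mol at M06-2X/def2-TZVP, 13.5 kcal/mol at PBE0-D3(BJ)/def2-TZVP and 15.7 kcal/mol at ωB97M-V/def2-TZVP. Next, take each level in turn against the one that produced the geometries. Set against B3LYP-D3(BJ)/def2-SVP, B3LYP/6-31G(d)//B3LYP-D3(BJ)/def2-SVP moves the barrier, counted from the complex of the two partners, by 0.2 kcal/mol, which counts as about the same, both in electronic energy in the gas phase. Set against B3LYP-D3(BJ)/def2-SVP, PBE0-D3(BJ)/def2-TZVP//B3LYP-D3(BJ)/def2-SVP moves the barrier, counted from the complex of the two partners, by 0.1 kcal/mol, which counts as about the same, both in electronic energy in the gas phase. Set against B3LYP-D3(BJ)/def2-SVP, M06-2X/def2-TZVP//B3LYP-D3(BJ)/def2-SVP raises the barrier, counted from the complex of the two partners, by 5.0 kcal/mol, both in electronic energy in the gas phase.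

And where does the step lead, once the ring has closed? The step has a -49.2 kcal/mol reaction energy in electronic energy between the minima at the two ends of the path at B3LYP-D3(BJ)/def2-SVP in the gas phase. It also has a -55.6 kcal/mol reaction energy in electronic energy between the minima at the two ends of the path at ωB97M-V/def2-TZVP//B3LYP-D3(BJ)/def2-SVP in the gas phase.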